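What does this one step cost? Here it is as drawn: `c12NC(C)(C[C@H:8](C)[c:5]1c(Cl)c(-c1c3c(c(cc1)Cl)cc[nH]3)cc2C)C.C1(=O)c2ccccc2C([N:9]1[O:3])=O>>Cc1c2NC(C)(C)C[C:8]([c:5]2c(c(c1)-c1c2c(c(Cl)cc1)cc[nH]2)Cl)C.c1c2C(=O)[N:9]([OH:3])C(c2ccc1)=O`

Read left to right, the step is a hydrogen atom transfer to the phthalimide N-oxyl radical.

Reading the drawing, notes to self. C8 is a ring carbon carrying H8, a methyl group and a methylene group, and it is bonded to C5, a carbon of the benzene ring. The next carbon around that ring from C5 carries a chlorine. On the other partner, O3 is the oxygen drawn as the radical centre. It is bonded to N9, and N9 is bonded to two carbonyl carbons. C8-H8 breaks and H8-O3 forms. In the products, C8 carries the unpaired electron, and O3 bears the former H8 as a hydroxyl group on N9.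

Open questions. Where does H8 stand between C8 and O3 at the saddle? What happens at the neighbouring bonds? C5-C8 touches the carbon losing H8, N9-O3 touches the oxygen gaining it, and both are drawn single on each side. Do their lengths stay put or change?

H8 first. The saddle point has lengths of 1.30 Å for H8-O3 and 1.28 Å for C8-H8. For scale, the substrate has a C8-H8 distance of 1.09 Å at the reactant end of the path, and the hydroxyl product has H8-O3 at 0.98 Å at the path's end.

Now the neighbours, one picture at a time. The carbon side gives C5-C8 of length 1.52 Å at the path's reactant end, then C5-C8 measuring 1.48 Å at the saddle, then C5-C8 measuring 1.42 Å at the path's end. The oxygen side gives N9-O3 measuring 1.25 Å in the path's first minimum, then N9-O3 measuring 1.32 Å at the saddle point, then N9-O3 measuring 1.36 Å at the end of the path.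

Back to the cost. A note for the energies: the scale is gas-phase electronic energy, from the complex of the two partners. The neural network potential OrbMol v2 produced the energies and structures. The potential aims to copy ωB97M-V/def2-TZVPD. Electronic energies were corrected by a small network trained on related steps at the potential's target DFT level. How high is the step? The calculation puts it at a 20.8 kcal/mol barrier. And where do the products lie? For the balance of the step, the computed value is a reaction energy of 4.7 kcal/mol between the minima at either end, with the products still together as one complex. The start is one located arrangement of the partners, in one conformer, which need not be the lowest. Zero-point energy is left out of the electronic energies, and a hydrogen moves in this step.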